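A: We start at the reactant end of the path, with every bond as drawn on the left of this scheme: `CC[C@@H]1[C@@H]([N+](=O)[O-])[C@@H:6]2[CH:1]=[CH:3][C@H:4]1[N:2]=[N:9]2>>CC[C@@H]1[C@@H]([N+](=O)[O-])[CH:6]=[CH:1][CH:3]=[CH:4]1.[N:2]#[N:9]`.

B: What does the left side hold?

A: A bicycle. C4 and C6 are its two bridgeheads, and three bridges of two atoms each join them. One bridge is the pair N2 and N9, linked by a double bond. One is the pair C1 and C3, also linked by a double bond. The third is a pair of saturated carbons, one with the ethyl group and one with the nitro group. C4 is bonded to C3, to N2 and to the carbon with the ethyl group. C6 is bonded to C1, to N9 and to the carbon with the nitro group. Each ring of the bicycle has six atoms.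

B: And the right side?

A: Two molecules. One is dinitrogen. The other is a six-membered ring in which the ethyl and nitro groups stay on their neighbouring carbons, and the run C6, C1, C3, C4 carries two double bonds.

B: Which bonds have to change to get there?

A: C4-N2 and N9-C6 break. C4-C3 rises to a double bond, and so does C6-C1. C1-C3 drops to a single bond. N2-N9 rises to a triple bond.

A: The step drawn here, read from left to right, is a retro-Diels-Alder loss of dinitrogen from the bicyclic adduct of an azine and an alkene.

B: Let us have the conventions for what comes next.

A: The setting, unless another is named: electronic energy, B3LYP-D3(BJ)/def2-SVP, the gas phase; a barrier is measured from the minimum at the reactant end of the path. By bond order is meant the Wiberg bond order in the IAO basis, by charge the IAO charge.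

B: Where does the transition state lie?

A: The transition state is reached at 24% of the stretch of the path in which the bonds change. The atoms to look at there are C4, N2, N9 and C6. 24% of the way along the stretch of the path in which the bonds change the electronic energy at B3LYP-D3(BJ)/def2-SVP in the gas phase lies 5.9 kcal/mol above the minimum at the reactant end of the path; C4-N2 measures 1.79 Å (bond order 0.61), N9-C6 measures 1.83 Å (0.59). The climb comes out as a 5.9 kcal/mol barrier above the minimum at the reactant end of the path, in electronic energy at B3LYP-D3(BJ)/def2-SVP in the gas phase. The same climb also stands at a 9.3 kcal/mol barrier above the minimum at the reactant end of the path, in electronic energy at ωB97M-V/def2-TZVP//B3LYP-D3(BJ)/def2-SVP in the gas phase.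

B: How far have the two breaking bonds come at that transition state?

A: At the transition state the two breaking bonds stand, on average, at 35% of their change in bond order; under 40% counts as early and over 60% as late, so it is early; the per cent of the stretch measures something else, the place on the way.

B: Which of N9-C6 and C4-N2 has come further there?

A: At the transition state, N9-C6 and C4-N2 are about equally far along.

B: And along the path, do those two bonds change together or one after the other?

A: Along the path N9-C6 and C4-N2 change together. Along the path the bonds change in one stage. N9-C6 has made half of its change by 33% of the stretch of the path in which the bonds change. C4-N2 has made half of its change by 34% of that stretch.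

B: What do C4-N2 and N9-C6 look like further along the stretch?

A: 73% of the way along the stretch of the path in which the bonds change the electronic energy at B3LYP-D3(BJ)/def2-SVP in the gas phase lies 16.3 kcal/mol below the minimum at the reactant end of the path; C4-N2 measures 2.28 Å (bond order 0.12), N9-C6 measures 2.33 Å (0.11). From the point at 73% of that stretch the energy has 22.3 kcal/mol yet to fall to the minimum at the product end of the path. The calculation finds a reaction energy of -38.6 kcal/mol between the minima at the two ends of the path, in electronic energy at B3LYP-D3(BJ)/def2-SVP in the gas phase.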